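Notes to self, starting with what sits on and next to the reacting atoms: `FC(F)(F)[C:1]1=[CH:4][C@H:2]2CC[C@@H:9]1[C:3]2=[O:5]>>[O+:5]#[C-:3].FC(F)(F)[C:1]1=[CH:9]CC[CH:2]=[CH:4]1`. The step drawn here, read from left to right, is a cheletropic loss of carbon monoxide from a cyclic ketone to a diene.

The reactant is a bicyclic ketone. Its carbonyl carbon C3 forms a one-atom bridge, bonded to C2 and C9 and carrying O5. C2 and C9 each hold one hydrogen and one methylene of a two-carbon bridge. C2 is also bonded to C4, which bears one hydrogen, and C9 to C1, which bears the trifluoromethyl group. C1 and C4 share the drawn ring double bond. Leaving C3 out, these atoms and the two methylenes make a six-membered carbon ring.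

C2-C3 breaks and C9-C3 breaks, and C3 leaves with O5 as carbon monoxide, drawn with a triple bond, a plus charge on O5 and a minus charge on C3. In the six-membered ring, C2-C4 rises to a double bond, C1-C9 rises to a double bond, and C4-C1 drops to a single bond. The diene runs C9, C1, C4, C2, with the trifluoromethyl group on the inner carbon C1 and the two methylenes linking its ends.

One level serves throughout, B3LYP-D3(BJ)/def2-SVP, and the energies are electronic; barriers are heights above the reactant at its lowest located minimum; the geometries are those optimised in the gas phase, and a solvent model enters by single-point energies on them. In a conductor-like polarizable continuum model of acetonitrile this step's barrier is 35.0 kcal/mol; in the SMD (solvation model based on density) continuum model of acetonitrile it is 36.0 kcal/mol: the change of model shifts the barrier by +1.0 kcal/mol. With 453 steps of this class counted, eight of ten shifts lie from +1.0 kcal/mol to +2.1 kcal/mol, around a median of +1.3 kcal/mol; this step is one of the counted; it lies at the lower edge of that span. If a further step of this class is in question, to get the barrier in the SMD model of acetonitrile, add 1.3 kcal/mol to the one in the conductor-like model of acetonitrile, the margin being 0.8 kcal/mol, the span's greatest distance from the median; no error of a continuum model is in that margin, only the spread of the shift; more than half of the median shift is margin here (0.8 kcal/mol of 1.3 kcal/mol): the direction carries to a further step, the size much less so. With this step's own numbers the rule reads 35.0 kcal/mol plus 1.3 kcal/mol, or 36.3 kcal/mol; the calculation in the SMD model of acetonitrile gives 36.0 kcal/mol, a distance of 0.3 kcal/mol, inside the margin; had nothing been added, 1.0 kcal/mol would lie between the two.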